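How does this four-membered ring come open, and how high is the climb on the way? Let us take it slowly and begin with the drawing: `C[C:6]1=[CH:8][C:2](=O)[C@@:7]1(C)c1ccncc1>>C/[C:6]([CH:8]=[C:2]=O)=[C:7](\C)c1ccncc1`.

On the left, count the ring atoms: C2, C7, C6 and C8, four in all. C2 is the carbonyl carbon, so it carries the oxygen through a double bond, and its neighbours in the ring are C8 and C7. C7 has no hydrogen. It carries a methyl group and a pyridyl ring, and it is joined to C2 and C6 as well. The pyridyl ring is attached through the carbon opposite its nitrogen. C6 carries a second methyl group, C8 carries only a hydrogen, and these two atoms share the ring's double bond.

Now look at the right side. The four-membered ring is gone, and C2 and C7 are no longer joined. Both methyl groups and the pyridyl ring stay on the atoms that held them, and the oxygen stays on C2. So C2-C7 breaks. C2-C8 rises to a double bond. The chain of C8, C2 and the oxygen then holds two double bonds in a row. C6-C7 rises to a double bond, and C8-C6 drops to a single bond. One bond breaks, none forms, and the other three change their order.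

The step drawn here, read from left to right, is an electrocyclic ring opening of a cyclobutenone to a vinylketene.

Now for an expectation drawn from the structures alone. The forecaster reasoned that the stretching of C2-C7 and a conrotatory twist of C2 and C7 would be a single coupled motion, so the path should have no intermediate and should run in one stage. The forecaster pictured C2-C7 at the transition state as stretched but short of its full extent. It thought the two termini would be partly rotated there. The forecaster concluded that the transition state would be central. The forecaster argued that conjugation of the pyridyl ring with the new C6-C7 double bond should lower the barrier only somewhat. It expected the cost of breaking a carbon-carbon bond to weigh against that.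

Let us now follow the calculation along the path. The level is B3LYP-D3(BJ)/def2-SVP in the gas phase and the energies are given in electronic energy, unless something else is named; a barrier is counted from the minimum at the reactant end of the path. The bond orders are of Wiberg's kind, in the IAO basis.

The atoms to watch are C2 and C7, along with the bond that joins them. 2% into the stretch of the path in which the bonds change, the electronic energy at B3LYP-D3(BJ)/def2-SVP in the gas phase stands at 10.9 kcal/mol above the minimum at the reactant end of the path; C2-C7 is 1.66 Å long (bond order 0.81). Note both figures, the length and the bond order, and keep them in mind as we go on.

Where does the transition state lie? The transition state comes at 58% of the stretch of the path in which the bonds change. And how does C2-C7 itself progress along that stretch? C2-C7 is half changed at 50% of that stretch. For where the saddle point sits, the blind forecast that the transition state would be central does not hold: judged by how far the bond changes have come, the transition state is late.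

How high is that saddle point? The calculation gives a barrier of 24.6 kcal/mol in electronic energy above the minimum at the reactant end of the path at B3LYP-D3(BJ)/def2-SVP in the gas phase. Beside it stands a barrier of 28.7 kcal/mol in electronic energy above the minimum at the reactant end of the path at ωB97M-V/def2-TZVP//B3LYP-D3(BJ)/def2-SVP in the gas phase. On the height of the climb, the blind forecast of 30.0 kcal/mol for the barrier in electronic energy above the minimum at the reactant end of the path at B3LYP-D3(BJ)/def2-SVP in the gas phase lies 5.4 kcal/mol over the calculated value.

Now cross the top and look at the same two atoms once more. 97% into the stretch of the path in which the bonds change, the electronic energy at B3LYP-D3(BJ)/def2-SVP in the gas phase stands at 17.8 kcal/mol above the minimum at the reactant end of the path; C2-C7 is 2.53 Å long (bond order 0.10). The point at 97% of that stretch is not the path's end: its energy stands 18.1 kcal/mol above the minimum at the product end of the path. The step has a -0.3 kcal/mol reaction energy in electronic energy between the minima at the two ends of the path at B3LYP-D3(BJ)/def2-SVP in the gas phase. The blind forecast that the path would run in one stage holds: the path has a single stage.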